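The forecaster had before it only the drawn structures, the list of bonds that change, the level of theory and the medium; no computed length and no computed energy was available to it. The structures are `C=[C:5]=[O:7]` and `C[C:2]([NH2:4])=O`, and the product is `C=[C:5]([NH2:4])[O:7][C:2](C)=O`. For naming, partner A is `C=[C:5]=[O:7]`, which bears C5 and O7, and partner B is `C[C:2]([NH2:4])=O`, which bears C2 and N4. Read off the drawings, N4-C5 forms, C2-O7 forms and C2-N4 breaks, so the acetyl group moves from nitrogen to oxygen. The four atoms C2, N4, C5 and O7 make up a ring of four at the transition state.

The forecaster reasoned that the amide carbon-nitrogen bond carries partial double-bond character through delocalization of the nitrogen lone pair into the carbonyl group. It reasoned that this lone pair would have to attack C5 and leave the amide delocalization in the same step. The forecaster judged the oxygen of the cumulated system to be a weak nucleophile, so that the new bond to C2 should form reluctantly. The methyl group on C2 was expected to change nothing of note. From these points the forecaster concluded that the step should be costly in energy. The forecaster thought that the product trades the amide delocalization and the cumulated system for an ester-type bond and an enamine-type bond. It therefore expected a reaction energy close to zero, and it inferred that the transition state should be central. For the geometry, the forecaster pictured the breaking amide bond as clearly stretched, and it pictured the forming bond from oxygen to C2 as still long.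

The geometry comes next. The calculation locates a saddle point with 1.51 Å for N4-C5 and 1.94 Å for C2-O7 and 1.68 Å for C2-N4 at the transition state. For reference, the amide bond starts with C2-N4 at 1.37 Å at the reactant end of the path, and the new ester bond ends with C2-O7 at 1.38 Å at the product end of the path. The saddle point has a single imaginary frequency of 265i cm-1. In that mode, of the stretching of the three forming and breaking bonds in the imaginary mode, C2-O7 makes up 59%, and of the stretching of the three forming and breaking bonds in the imaginary mode, C2-N4 makes up 36%.

How far each bond has changed is the following question, and a convention is needed: by bond order is meant the Wiberg bond order in the IAO basis, by charge the IAO charge, at B3LYP-D3(BJ)/def2-SVP. The calculation gives a bond order of 0.86 for N4-C5 at the transition state, a bond order of 0.33 for C2-O7 and a bond order of 0.65 for C2-N4. As for the sequence, along the path C2-O7 lags behind N4-C5, and along the path C2-N4 lags behind N4-C5. On average the three forming and breaking bonds stand at 52% of their change in bond order at the transition state. Charge is also moved between the two molecules: partner A has taken up 0.39 e of charge at the transition state.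

The energy is the remaining quantity. The convention is this: unless something else is named, an energy here is an electronic energy at ωB97M-V/def2-TZVP on geometries from B3LYP-D3(BJ)/def2-SVP in the gas phase, and a barrier is counted from the separated molecules. The calculation gives a 28.5 kcal/mol barrier in electronic energy above the separated molecules at ωB97M-V/def2-TZVP//B3LYP-D3(BJ)/def2-SVP in the gas phase. The cost can be split between the two molecules: the 36.8 kcal/mol of electronic energy to distort partner A, the 31.9 kcal/mol of electronic energy to distort partner B and the electronic interaction energy of -43.0 kcal/mol between them add up to the barrier of 25.7 kcal/mol in electronic energy above the separated molecules at B3LYP-D3(BJ)/def2-SVP in the gas phase.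

The verdicts go item by item. On the energy, the blind forecast of 38.0 kcal/mol for the barrier in electronic energy above the separated molecules at ωB97M-V/def2-TZVP//B3LYP-D3(BJ)/def2-SVP in the gas phase came out 9.5 kcal/mol too high. On the position along the path, the blind forecast that the transition state would be central holds: the transition state is central. On the forming bond, the blind forecast of 1.85 Å for C2-O7 at the transition state came out 0.09 Å too short, which counts as a hit. On the breaking bond, the forecast of 1.75 Å for C2-N4 came out 0.07 Å too long, which counts as a hit.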